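Which bonds change when this ring with its cyclopropyl group gives up its nitrogen, and how high is the barrier of the step?

Start with what sits on the reacting atoms in `C1CC1[C@@H:9]1[CH:5]=[CH:3][CH2:7][N:6]=[N:8]1>>C1CC1/[CH:9]=[CH:5]/[CH:3]=[CH2:7].[N:8]#[N:6]`: C9 carries a cyclopropyl group and one hydrogen, C7 carries two hydrogens, and C5 and C3 carry one hydrogen each. The step drawn here, read from left to right, is a retro-Diels-Alder loss of dinitrogen from a 3,6-dihydropyridazine to a diene.

Now walk round the reactant, `C1CC1[C@@H:9]1[CH:5]=[CH:3][CH2:7][N:6]=[N:8]1`. It is a six-membered ring of four carbons and two nitrogens, running C9, C5, C3, C7, N6, N8 and back to C9. Two double bonds stand in it, one between C5 and C3 and one between N6 and N8, on opposite sides of the ring. The two nitrogens are neighbours, and each has one ring carbon as its other partner: N8 is joined to C9, N6 to C7. C9 is the one stereocentre of the molecule, with the cyclopropyl group, a hydrogen, N8 and C5 around it. The three carbons of the cyclopropyl group carry no labels, and none of their bonds changes in this step.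

Two bonds break, C9-N8 and C7-N6, and these are the only two links between the nitrogens and the carbon chain. N6-N8 rises to a triple bond, and the pair leaves as `N#N`. What remains is the open chain `[CH2:7]=[CH:3]/[CH:5]=[CH:9]/C1CC1`. C5-C3 drops to a single bond. C9-C5 is a new double bond, drawn trans, with the cyclopropyl group and a hydrogen on C9, which has ceased to be a stereocentre. C3-C7 is the other new double bond, and C7 is now a methylene end.

Both barriers are electronic energies in the gas phase, counted from the reactant at its lowest located minimum, on geometries from B3LYP-D3(BJ)/def2-SVP. This step's barrier reads 7.7 kcal/mol at B3LYP-D3(BJ)/def2-SVP and 11.2 kcal/mol at ωB97M-V/def2-TZVP, a move by +3.5 kcal/mol. Over 326 steps of the class, computed alike, that change has a median of +3.3 kcal/mol; its middle eight tenths run from +2.5 kcal/mol to +4.4 kcal/mol: this step lies inside that span. Add the class's median to a barrier at B3LYP-D3(BJ)/def2-SVP: in eight of ten or more of these steps the sum lay within 1.1 kcal/mol of the barrier at ωB97M-V/def2-TZVP; on a next step of the class allow for as much. Tried on this step: 11.0 kcal/mol expected, 11.2 kcal/mol found at ωB97M-V/def2-TZVP: off by 0.2 kcal/mol, inside the allowance.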